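`CC(=O)[N-:9][N+:6](C)=[CH2:3].c1coc(C[C:8]#[CH:1])n1`

Two bonds have to be made, C3-C1 and N9-C8, and no bond is broken outright in the drawn reaction `CC(=O)[N-:9][N+:6](C)=[CH2:3].c1coc(C[C:8]#[CH:1])n1>>CC(=O)[N:9]1[N:6](C)[CH2:3][CH:1]=[C:8]1Cc1ncco1`. C3-N6 drops to a single bond. C1-C8, drawn triple on the left, is drawn double on the right.

As drawn, from left to right, this step is a 1,3-dipolar cycloaddition of an azomethine imine to an alkyne.

One reactant, `CC(=O)[N-:9][N+:6](C)=[CH2:3]`, carries a formal positive charge on N6 and a formal negative charge on N9. N6 holds a methyl group and is double-bonded to the methylene carbon C3, and N9 holds the acetyl group. The other reactant, `c1coc(C[C:8]#[CH:1])n1`, is a terminal alkyne: C1 bears the hydrogen, and C8 bears a methylene group that leads on to a ring. That ring is five-membered, with one oxygen and one nitrogen. In the product, `CC(=O)[N:9]1[C:8](Cc2ncco2)=[CH:1][CH2:3][N:6]1C`, the atoms N9, N6, C3, C1 and C8 stand in one ring, closed by the new bonds C3-C1 and N9-C8. The acetyl group stays on N9 and the methyl group on N6, and neither nitrogen carries a formal charge there.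

The drawings leave open what the energy does between these structures. Unless something else is named, barriers are counted from the complex of the two partners and given in electronic energy, in the gas phase, at B3LYP-D3(BJ)/def2-SVP, and bond orders are Wiberg bond orders in the IAO basis. The atoms to watch from the reactant end are C3 and C1, and N9 and C8. The point at 25% of the stretch of the path in which the bonds change has an electronic energy at B3LYP-D3(BJ)/def2-SVP in the gas phase of 10.9 kcal/mol above the complex of the two partners, with 2.27 Å for C3-C1 (bond order 0.23), 2.49 Å for N9-C8 (0.15).

How high is the top of the path? The climb comes out as a barrier of 11.6 kcal/mol above the complex of the two partners, in electronic energy at B3LYP-D3(BJ)/def2-SVP in the gas phase. Beside it stands a barrier of 14.8 kcal/mol above the complex of the two partners, in electronic energy at ωB97M-V/def2-TZVP//B3LYP-D3(BJ)/def2-SVP in the gas phase.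

Where on the way does the transition state lie? 33% of the stretch of the path in which the bonds change lies before the transition state. Judged by how far the bond changes have come at the transition state, 27% on average (under 40% early, over 60% late), the transition state is early; the per cent of the stretch says where it lies on the way, which is another measure.

Do C3-C1 and N9-C8 change together, or one after the other? Along the path N9-C8 lags behind C3-C1. In the calculation, C3-C1 has made half of its change by 41% of the stretch of the path in which the bonds change, while N9-C8 has made half of its change by 62% of that stretch. Along the path the bonds change in one stage.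

The atoms of the new ring, C3, C1, N9 and C8, are the ones to look at again. The point at 99% of the stretch of the path in which the bonds change has an electronic energy at B3LYP-D3(BJ)/def2-SVP in the gas phase of 41.7 kcal/mol below the complex of the two partners, with 1.52 Å for C3-C1 (bond order 0.99), 1.57 Å for N9-C8 (0.96). The path goes on beyond the point at 99% of that stretch: the energy there is still 12.4 kcal/mol above the minimum at the product end of the path. The calculation gives a reaction energy of -54.1 kcal/mol between the minima at the two ends of the path, in electronic energy at B3LYP-D3(BJ)/def2-SVP in the gas phase.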